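Here is today's step; read it atom by atom: `FC(F)(F)[C:2]1=[CH:7]CCC1.C[C:9](=[O:4])[O:6][OH:10]>>FC(F)(F)[C@:2]12CCC[C@H:7]1[O:10]2.C[C:9]([OH:4])=[O:6]`. Which bonds have to be made? C2-O10, C7-O10 and H10-O4 form. Which have to be broken? O10-H10 and O10-O6 break. Now look at what that does to the neighbouring bonds: C2-C7 drops to a single bond, C9-O4 drops to a single bond, and O6-C9 rises to a double bond. O10 starts out bonded to O6 and H10 and ends up bonded to C2 and C7, the carbon that carries the trifluoromethyl group and the carbon that carries a hydrogen. H10 ends up on O4. As drawn, from left to right, this step is an epoxidation of an alkene by a peracid (the Prilezhaev reaction).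

The saddle point and the minima on both sides were optimised at B3LYP-D3(BJ)/def2-SVP, and every other level you meet today is a single point on those geometries. Two questions are open. How high is the barrier for this step? And how far does that number differ from level to level?

Let us fix the convention: unless something else is named, an energy here is an electronic energy at B3LYP-D3(BJ)/def2-SVP in the gas phase and a barrier is counted from the separated molecules. For the geometry's own level, the calculation gives a 12.4 kcal/mol barrier at B3LYP-D3(BJ)/def2-SVP in the gas phase, in electronic energy, above the separated molecules. The step as a whole comes out with a reaction energy of -50.6 kcal/mol at B3LYP-D3(BJ)/def2-SVP in the gas phase, in electronic energy, between the separate, relaxed molecules of the two sides.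

What happens if you stay with that functional and change the basis set? The next level is B3LYP-D3(BJ)/6-31G(d). The single point there gives an 11.2 kcal/mol barrier at B3LYP-D3(BJ)/6-31G(d)//B3LYP-D3(BJ)/def2-SVP in the gas phase, in electronic energy, above the separated molecules. From B3LYP-D3(BJ)/def2-SVP to B3LYP-D3(BJ)/6-31G(d)//B3LYP-D3(BJ)/def2-SVP the barrier, counted from the separated molecules, falls by 1.2 kcal/mol; both barriers are in electronic energy in the gas phase. For the whole step, you get a reaction energy of -48.7 kcal/mol at B3LYP-D3(BJ)/6-31G(d)//B3LYP-D3(BJ)/def2-SVP in the gas phase, in electronic energy, between the separate, relaxed molecules of the two sides.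

Now go back to the basis set of the geometry and change the functional. This single point yields a 15.9 kcal/mol barrier at PBE0-D3(BJ)/def2-SVP//B3LYP-D3(BJ)/def2-SVP in the gas phase, in electronic energy, above the separated molecules. From B3LYP-D3(BJ)/def2-SVP to PBE0-D3(BJ)/def2-SVP//B3LYP-D3(BJ)/def2-SVP the barrier, counted from the separated molecules, rises by 3.5 kcal/mol; both barriers are in electronic energy in the gas phase. The whole step stands at a reaction energy of -55.8 kcal/mol at PBE0-D3(BJ)/def2-SVP//B3LYP-D3(BJ)/def2-SVP in the gas phase, in electronic energy, between the separate, relaxed molecules of the two sides.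

One level remains: what do you get at PBE0-D3(BJ)/def2-TZVP? The calculation arrives at an 18.6 kcal/mol barrier at PBE0-D3(BJ)/def2-TZVP//B3LYP-D3(BJ)/def2-SVP in the gas phase, in electronic energy, above the separated molecules. From B3LYP-D3(BJ)/def2-SVP to PBE0-D3(BJ)/def2-TZVP//B3LYP-D3(BJ)/def2-SVP the barrier, counted from the separated molecules, rises by 6.2 kcal/mol; both barriers are in electronic energy in the gas phase. For the whole step, this last single point gives a reaction energy of -52.3 kcal/mol at PBE0-D3(BJ)/def2-TZVP//B3LYP-D3(BJ)/def2-SVP in the gas phase, in electronic energy, between the separate, relaxed molecules of the two sides.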